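Which bonds have to be made and broken in the step `O=c1o[cH:9][cH:8][c:1](C(F)(F)F)[cH:4]1.CC(=O)[C:6]#[CH:3]>>CC(=O)[C:6]1=[CH:3][C@@H:4]2C(=O)O[C@H:9]1[CH:8]=[C:1]2C(F)(F)F`, and what does the calculation give for its barrier?

The step drawn here, read from left to right, is a Diels-Alder reaction of a 2-pyrone with an alkyne.

C4-C3 and C9-C6 have to be made. Nothing has to be broken outright: every other change is a change of bond order. The pyrone is a six-membered ring of five carbons and one oxygen, with a carbonyl group on the carbon next to that oxygen. Its diene runs through C4, C1, C8 and C9. C4 bears a hydrogen and is bonded to the carbonyl carbon; C1 bears the trifluoromethyl group; C8 bears a hydrogen; C9 bears a hydrogen and is bonded to the ring oxygen. The alkyne is a terminal one: C3 bears a hydrogen and C6 bears an acetyl group, whose carbonyl stays untouched. As drawn, C3 bonds to C4 and C6 bonds to C9, which places the acetyl-bearing carbon next to the carbon that holds the ring oxygen. Within the diene, C4-C1 drops to a single bond, C8-C9 drops to a single bond, and C1-C8 rises to a double bond. C3-C6 drops from a triple to a double bond.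

The product is a bridged bicycle. Its new ring is a six-membered ring of carbon atoms, and the carbonyl carbon and the ring oxygen span it as a two-atom bridge. C4 and C9 are the bridgeheads, each drawn as a stereocentre with one hydrogen, and C4 now bears C3 while C9 now bears C6.

Electronic energies in the gas phase, barriers from the separated molecules; both levels on geometries from B3LYP-D3(BJ)/def2-SVP.

This step's barrier reads 13.8 kcal/mol at B3LYP-D3(BJ)/def2-SVP and 17.1 kcal/mol at B3LYP-D3(BJ)/def2-TZVP, a move by +3.3 kcal/mol.

Over 30 steps of the class, computed alike, that change has a median of +3.6 kcal/mol; its middle eight tenths run from +3.1 kcal/mol to +4.8 kcal/mol: this step lies inside that span.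

In eight of ten or more of these steps the class's median, added to the barrier at B3LYP-D3(BJ)/def2-SVP, gave the barrier at B3LYP-D3(BJ)/def2-TZVP to within 1.2 kcal/mol: on a next step of the class computed alike allow for that much.

On this step itself 13.8 kcal/mol with the median added gives 17.4 kcal/mol, 0.3 kcal/mol from the 17.1 kcal/mol at B3LYP-D3(BJ)/def2-TZVP: within that allowance; with nothing added the two barriers lie 3.3 kcal/mol apart; this step is one of the 30 steps counted.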